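In the step `C[C:6](C)=[C:8]=O.c1csc([C:3]#[CH:9])c1>>C[C:6]1(C)[C:8](=O)[C:3](c2cccs2)=[CH:9]1`, which bonds change between the labelled atoms, and what does the calculation give for its barrier? As drawn, from left to right, this step is a [2+2] cycloaddition of a ketene with an alkyne to a cyclobutenone. Two bonds have to be made, C6-C9 and C8-C3. Two others stay in place at a reduced order: C6-C8 drops to a single bond, and C3-C9 drops from a triple bond to a double bond. No bond between the reacting atoms is broken outright.

In the ketene, C6 carries two methyl groups and is doubly bonded to C8, and C8 is doubly bonded to oxygen as well. The alkyne is terminal: C9 carries one hydrogen, and C3 carries a thiophene ring, joined through the ring carbon next to sulfur. Each new bond joins one end of the ketene's C6-C8 unit to one end of the alkyne's C3-C9 unit. C6, the carbon with the two methyl groups, pairs with C9, the carbon with the hydrogen. C8, the carbon with the oxygen, pairs with C3, the carbon with the thiophene ring. The thiophene ring and the methyl groups are drawn unchanged on both sides.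

What is new in the product `C[C:6]1(C)[CH:9]=[C:3](c2cccs2)[C:8]1=O` is a four-membered ring of C6, C8, C3 and C9, with a ketone at C8 and a ring double bond between C3 and C9; C6 is now a saturated carbon bound to four carbons.

Counted from the separated molecules: electronic energies, gas phase, geometries from B3LYP-D3(BJ)/def2-SVP throughout. From B3LYP-D3(BJ)/def2-SVP to B3LYP-D3(BJ)/def2-TZVP this step's barrier goes from 22.9 kcal/mol to 25.8 kcal/mol: by +2.9 kcal/mol. Of its class 51 steps are computed alike: for them that move has a median of +2.9 kcal/mol, and eight of ten lie between +2.2 kcal/mol and +3.8 kcal/mol: this step lies inside that span. The barrier at B3LYP-D3(BJ)/def2-SVP with the class's median added came within 0.9 kcal/mol of the barrier at B3LYP-D3(BJ)/def2-TZVP in eight of ten or more of these steps: allow for as much on a next step of the class. On this step itself 22.9 kcal/mol with the median added gives 25.8 kcal/mol, 0.0 kcal/mol from the 25.8 kcal/mol at B3LYP-D3(BJ)/def2-TZVP: within that allowance; taken as it is, the barrier at B3LYP-D3(BJ)/def2-SVP misses that at B3LYP-D3(BJ)/def2-TZVP by 2.9 kcal/mol; this step is one of the 51 steps counted.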